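`C/[N:5]=[N+:9](\C)[N-:8]C(=O)C(F)(F)F.C[C:2]#[C:4]c1ncco1`

Bonds to make: N5-C4 and N8-C2. Those are the two new ones, and no bond on the list breaks. N5-N9 is a double bond in the azimine as drawn and drops to a single bond. C4-C2 is a triple bond in the alkyne as drawn and is a double bond in the drawn ring. N9-N8 is drawn single on both sides. The reaction, with labels: `C/[N:5]=[N+:9](\C)[N-:8]C(=O)C(F)(F)F.C[C:2]#[C:4]c1ncco1>>C[N:5]1[N:9](C)[N:8](C(=O)C(F)(F)F)[C:2](C)=[C:4]1c1ncco1`.

The step drawn here, read from left to right, is a 1,3-dipolar cycloaddition of an azimine to an alkyne.

Walk along the azimine chain. N5 carries a methyl group and is double-bonded to N9. N9 carries the second methyl group and the formal plus charge. N8 carries the formal minus charge and the trifluoroacetyl group. The three nitrogens stand in a row, N5, N9, N8, with N5 and N8 as the two ends. On the alkyne, C2 carries a methyl group, and C4 carries a five-membered ring holding one oxygen and one nitrogen. N5 goes onto C4 and N8 goes onto C2, so a five-membered ring closes from N5, N9, N8, C2 and C4. In the drawn ring both formal charges are gone, and the trifluoroacetyl group still stands on N8.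

Open questions for this step. Where on the path does the transition state lie? How high is it? Do the two new bonds change together or one after the other?

Conventions for these notes: energies are given in electronic energy at B3LYP-D3(BJ)/def2-SVP in the gas phase, unless something else is named, and a barrier is counted from the complex of the two partners. Also, the bond orders are of Wiberg's kind, in the IAO basis and the charges are IAO charges.

Near the start of the stretch, look at the distance across each of the two new bonds and at the bond order there. 2% into the stretch of the path in which the bonds change, the electronic energy at B3LYP-D3(BJ)/def2-SVP in the gas phase stands at 11.6 kcal/mol above the complex of the two partners; N5-C4 is 2.63 Å long (bond order 0.05), N8-C2 is 2.55 Å long (0.06).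

Next, the top of the climb. Where is it? The transition state lies at 40% of the stretch of the path in which the bonds change. And how high? The climb comes out as a barrier of 19.4 kcal/mol in electronic energy above the complex of the two partners at B3LYP-D3(BJ)/def2-SVP in the gas phase. Right beside it stands a barrier of 21.2 kcal/mol in electronic energy above the complex of the two partners at ωB97M-V/def2-TZVP//B3LYP-D3(BJ)/def2-SVP in the gas phase. How far have the bond changes come at this top? Judged by how far the bond changes have come, the transition state is early.

Now go past the top and look at the same two bonds again, along with the energy. 49% into the stretch of the path in which the bonds change, the electronic energy at B3LYP-D3(BJ)/def2-SVP in the gas phase stands at 18.2 kcal/mol above the complex of the two partners; N5-C4 is 2.09 Å long (bond order 0.43), N8-C2 is 1.97 Å long (0.47).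

The point at 49% of that stretch is not the path's end: its energy stands 63.0 kcal/mol above the minimum at the product end of the path. The calculation gives a reaction energy of -44.8 kcal/mol in electronic energy between the minima at the two ends of the path at B3LYP-D3(BJ)/def2-SVP in the gas phase.

Do the two new bonds change together or one after the other? N8-C2 reaches half of its change at 52% of the stretch of the path in which the bonds change, and N5-C4 reaches half of its change at 57% of that stretch. Along the path the bonds change in one stage.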